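In `C[N:7]([CH:1]=[O:4])[Si:8](C)(C)C>>C/[N:7]=[CH:1]/[O:4][Si:8](C)(C)C` the bond Si8-O4 has to be made and the bond Si8-N7 has to be broken. As drawn, from left to right, this step is a 1,3-shift of a silyl group from nitrogen to oxygen. The reactant is a formamide whose nitrogen, N7, carries three groups and no hydrogen: a methyl group, the silyl group through Si8, and the formyl carbon C1. C1 bears one hydrogen, a single bond to N7 and a double bond to O4. Si8 bears three methyl groups besides N7. The reacting atoms form an open chain in which Si8 is bonded to N7, N7 to C1 and C1 to O4, so N7 and C1 stand between Si8 and O4, and the reactant as drawn has no bond joining these two ends. Neither molecule holds a ring, and neither carries a formal charge on any atom. Reactant and product contain the same atoms, and every hydrogen stays on the carbon that bears it in the reactant. The three methyl groups on Si8 stay on silicon, and the methyl group on N7 stays on N7. Two other bonds change order in the same step: N7-C1 rises to a double bond, and C1-O4 drops to a single bond. In the product N7 bears the methyl group and C1, O4 bears C1 and Si8, and C1 keeps its hydrogen. The methyl group on N7 and O4 stand trans across the new double bond, as drawn. Both barriers are electronic energies in the gas phase, counted from the reactant at its lowest located minimum, on geometries from B3LYP-D3(BJ)/def2-SVP. This step's barrier reads 20.2 kcal/mol at M06-2X/def2-TZVP and 18.8 kcal/mol at ωB97M-V/def2-TZVP, a move by -1.4 kcal/mol. For that change the class's median is -1.3 kcal/mol over 105 steps computed alike; eight of ten lie between -1.7 kcal/mol and -0.7 kcal/mol; this step lies inside that span. For a next step of this class computed alike: add the class's median to the barrier at M06-2X/def2-TZVP and allow for 0.6 kcal/mol: in eight of ten or more of these steps the sum lay that near the barrier at ωB97M-V/def2-TZVP. For this step the sum is 18.9 kcal/mol and the barrier at ωB97M-V/def2-TZVP 18.8 kcal/mol: 0.1 kcal/mol apart, within the allowance; without the median added the miss is 1.4 kcal/mol; this step is one of the 105 steps counted.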